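The bonds to be made and changed are read from the labelled structures, `O=[C:4]=[C:6](Cl)Cl.O=[C:5]=[C:8](Cl)Cl>>O=[C:4]1[C:6](Cl)(Cl)[C:5](=O)[C:8]1(Cl)Cl`: C6-C5 forms, C4-C8 forms, C6-C4 drops to a single bond and C8-C5 drops to a single bond.

As drawn, from left to right, this step is a [2+2] cycloaddition of two ketenes to a cyclobutane-1,3-dione.

The two reactants are the same molecule, drawn twice with separate labels. Each is a ketene: a terminal oxygen doubly bonded to a central carbon, which in turn is doubly bonded to a carbon carrying two chlorine atoms. In one molecule the central carbon is C4 and the chlorine-bearing carbon is C6; in the other, the central carbon is C5 and the chlorine-bearing carbon is C8. Neither molecule has a hydrogen atom. C4 and C5 each carry two double bonds and no substituent. C6 and C8 each carry one carbon-carbon double bond and two carbon-chlorine single bonds. The pairing of the atoms is crosswise: the central carbon C5 bonds to the chlorine-bearing carbon C6 of the other molecule, and the central carbon C4 bonds to the chlorine-bearing carbon C8. Neither new bond joins two central carbons or two chlorine-bearing carbons. All four chlorine atoms and both oxygen atoms stay on the carbons that held them. What is new in the product is a four-membered ring of carbon atoms, running C4, C6, C5, C8. The carbonyl carbons C4 and C5 lie across the ring from each other, each bearing its oxygen, and the carbons C6 and C8 lie across the ring from each other, each now bonded to two ring carbons and two chlorine atoms.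

B3LYP-D3(BJ)/def2-SVP, gas phase, for energies, geometries and harmonic frequencies alike; in this class two molecules meet at the saddle point, and both barriers count from the separated molecules.

The energy that vibrations keep at absolute zero, the zero-point energy, differs between starting point and saddle point: that difference is added.

7.8 kcal/mol in electronic energy, 8.0 kcal/mol with zero-point energy: a correction of +0.2 kcal/mol.

99 reactions counted for the class: a median correction of +1.2 kcal/mol, four in five between +0.7 kcal/mol and +1.7 kcal/mol.

Adding 1.2 kcal/mol to the electronic barrier of each of these reactions gave the one with zero-point energy to within 0.5 kcal/mol in at least four cases in five: the margin to keep.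

7.8 kcal/mol plus 1.2 kcal/mol makes 9.0 kcal/mol; computed: 8.0 kcal/mol; the gap, 1.0 kcal/mol, lies outside the margin.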